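`c1ccc([N+:9](=[CH2:5])[O-:4])cc1.C=CC[CH:3]=[CH2:1]`

Five atoms, C5, N9, O4, C1 and C3, make up the ring in which the bonds change. Three of them come from the nitrone and two from the alkene. The reaction as drawn is `c1ccc([N+:9](=[CH2:5])[O-:4])cc1.C=CC[CH:3]=[CH2:1]>>C=CC[C@H:3]1[CH2:5][N:9](c2ccccc2)[O:4][CH2:1]1`. The step drawn here, read from left to right, is a 1,3-dipolar cycloaddition of a nitrone to an alkene.

In the nitrone `c1ccc([N+:9](=[CH2:5])[O-:4])cc1`, C5 is a methylene end joined by a double bond to N9. N9 carries the phenyl group and a formal positive charge, and O4, bonded to N9, carries a formal negative charge. In the alkene `C=CC[CH:3]=[CH2:1]`, C3 and C1 are joined by a double bond: C1 is a methylene end, and C3 bears the allyl group. The double bond inside that allyl group has no labelled atom and appears unchanged on the right-hand side. The product `C=CC[C@H:3]1[CH2:5][N:9](c2ccccc2)[O:4][CH2:1]1` is uncharged as drawn, and its ring runs C3, C5, N9, O4, C1 and back to C3. The drawing fixes which atoms meet: C5 meets C3, and O4 meets C1. Two bonds form, C5-C3 and O4-C1. C5-N9 drops to a single bond, and C3-C1 drops to a single bond. N9-O4 is drawn as a single bond on both sides. C3 ends up bonded to C5, C1, the allyl group and one hydrogen. The transition state on this path is exo, with the allyl group as the reference group.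

Now the path itself. What follows is electronic energy at B3LYP-D3(BJ)/def2-SVP in the gas phase, with each barrier counted from the complex of the two partners, wherever nothing else is named. The bond orders are of Wiberg's kind, in the IAO basis. The pairs of atoms to follow are C5 and C3 on one side of the ring, O4 and C1 on the other. 26% of the way along the stretch of the path in which the bonds change, the electronic energy at B3LYP-D3(BJ)/def2-SVP in the gas phase lies 7.0 kcal/mol above the complex of the two partners; C5-C3 measures 2.46 Å (bond order 0.16), O4-C1 measures 2.37 Å (0.15).

Where does the transition state lie? The transition state lies at 45% of the stretch of the path in which the bonds change. How far have the two forming bonds come at that point? The two forming bonds have made 35% of their change in bond order at the transition state, on average: by that measure (under 40% early, over 60% late) it is early; where it lies on the way, in per cent of the stretch, is another measure. How high is this saddle point? It stands at a barrier of 9.7 kcal/mol above the complex of the two partners, in electronic energy at B3LYP-D3(BJ)/def2-SVP in the gas phase. Beside it stands a barrier of 13.8 kcal/mol above the complex of the two partners, in electronic energy at ωB97M-V/def2-TZVP//B3LYP-D3(BJ)/def2-SVP in the gas phase. The path runs in one stage.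

Then C5-C3 and O4-C1 are the bonds to read again. 77% of the way along the stretch of the path in which the bonds change, the electronic energy at B3LYP-D3(BJ)/def2-SVP in the gas phase lies 4.6 kcal/mol below the complex of the two partners; C5-C3 measures 1.79 Å (bond order 0.81), O4-C1 measures 1.88 Å (0.68). The path goes on beyond the point at 77% of that stretch: the energy there is still 27.2 kcal/mol above the minimum at the product end of the path. The step as a whole has a -31.8 kcal/mol reaction energy between the minima at the two ends of the path, in electronic energy at B3LYP-D3(BJ)/def2-SVP in the gas phase.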